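`CO[CH:6]=[C:7]=O.Fc1cc(F)cc([CH:3]=[O:9])c1`

The methoxy group sits directly on C6 of the ketene `CO[CH:6]=[C:7]=O`. Beside it, C6 holds one hydrogen and a double bond to C7, and C7 holds a second double bond, to the terminal oxygen of the ketene. In the aldehyde `Fc1cc(F)cc([CH:3]=[O:9])c1`, C3 carries one hydrogen, a benzene ring and a double bond to O9. That benzene ring bears two fluorine atoms, each meta to the ring carbon attached to C3, so neither fluorine stands next to that carbon. Neither partner carries a formal charge as drawn. The reaction as drawn is `CO[CH:6]=[C:7]=O.Fc1cc(F)cc([CH:3]=[O:9])c1>>CO[C@@H:6]1[C:7](=O)[O:9][C@H:3]1c1cc(F)cc(F)c1`.

Every atom of the two partners reappears in the product, and nothing leaves. The product contains a ring of four atoms, which runs C6, C7, O9, C3 and back to C6. Two bonds form to close it: C6-C3 joins the two carbons that carry hydrogen, and C7-O9 joins the central ketene carbon to the aldehyde oxygen. C6-C7 drops to a single bond, and C3-O9 drops to a single bond. The terminal oxygen of the ketene stays doubly bonded to C7, where it becomes the carbonyl group of a cyclic ester, with O9 as the ester oxygen inside the ring. The methoxy group stays on C6 and the difluorophenyl group stays on C3, so the two substituents end up on neighbouring ring carbons, and each of those carbons keeps its hydrogen. Both C6 and C3 are stereocentres in the drawn product, whereas neither is one in the partners.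

No structure was relaxed in a solvent: each number there rests on single points at the gas-phase geometries and is set against the gas phase; energies are electronic, at B3LYP-D3(BJ)/def2-SVP, the barrier counted from the complex of the two partners; 0.5 kcal/mol or less counts as about the same. The calculation gives this step a barrier of 11.6 kcal/mol in the gas phase. With the conductor-like model, acetonitrile lowers the barrier by 1.0 kcal/mol; toluene lowers it by 0.5 kcal/mol: the second counts as about the same as in the gas phase. With SMD, acetonitrile lowers the barrier by 1.3 kcal/mol; toluene lowers it by 0.7 kcal/mol. Which of the two continuum models is used, the conductor-like one or SMD, moves the barrier by no more than 0.5 kcal/mol for either solvent. Charges are IAO charges. The labelled atoms are C6, the ketene carbon bearing the methoxy group; C7, the central ketene carbon; C3, the aldehyde carbon; and O9, the aldehyde oxygen: C6-C3 and C7-O9 form, and C6-C7 and C3-O9 each drop to a single bond. At the transition state the labelled atoms bear about as much charge, signs aside, as at the reactant end of the path. Of every 100 steps computed alike whose labelled atoms bear about as much charge, signs aside, at the transition state, acetonitrile in the conductor-like model lowers the barrier in 51, leaves it about the same in 33 and raises it in 16: this step is one of the 51 with the lower barrier; in SMD acetonitrile lowers this step's barrier.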